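The heavy atoms of the bonds to be made and broken carry their labels in the reaction as drawn: `CC(C)(O[Si](C)(C)C)[CH:4]=[O+:9][BH3-:6]>>CC(C)(O[Si](C)(C)C)[CH2:4][O:9][BH2:6]`. The step drawn here, read from left to right, is a hydride shift from boron to carbon in the Lewis adduct of a borane and a carbonyl compound. H6 passes from B6 to C4: H6-C4 forms and B6-H6 breaks. The reactant is an aldehyde bound through its carbonyl oxygen O9 to a borane unit. O9 bears a formal positive charge and is joined by a double bond to C4 and by a single bond to B6. B6 bears a formal negative charge and holds three hydrogens, H6 among them. C4 carries one hydrogen of its own and one carbon neighbour. That neighbour bears two methyl groups and an oxygen, and this oxygen links it to a trimethylsilyl group. The product carries no formal charge. In it C4-O9 drops to a single bond. C4 is now a methylene carbon, with the former H6 as one of its two hydrogens, and the three partners of B6 are O9 and two hydrogens. The zero of every barrier is the reactant at its lowest located minimum; the geometries are those optimised in the gas phase, and a solvent model enters by single-point energies on them; every barrier here is an electronic energy at B3LYP-D3(BJ)/def2-SVP. For this step the calculation gives a barrier of 15.8 kcal/mol in the gas phase and of 19.1 kcal/mol in a conductor-like polarizable continuum model of acetonitrile: a change of +3.3 kcal/mol. Taking the 257 counted steps of the class together, a median shift of +2.8 kcal/mol is found, and a span of +2.0 kcal/mol to +3.4 kcal/mol for eight of ten; this step is one of the counted; it lies within that span. Turning to a further step of this class, the class's rule gives that step's barrier in the conductor-like model of acetonitrile as the one in the gas phase plus 2.8 kcal/mol, the margin being 0.8 kcal/mol (so far does the span reach from its median); what the margin covers is the shift's spread among the counted steps, not a model's error. For the step at hand, 15.8 kcal/mol plus 2.8 kcal/mol gives 18.6 kcal/mol, beside 19.1 kcal/mol computed in the conductor-like model of acetonitrile, a distance of 0.5 kcal/mol, inside the margin; without the 2.8 kcal/mol of the rule the gap is 3.3 kcal/mol.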